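`C=[C:8]1[O:5][CH2:6][C:4]1(C)C`

The bonds of this step change inside one four-membered ring, which runs from C8 through O5 and C6 to C4 and back to C8, in the reaction `C=[C:8]1[O:5][CH2:6][C:4]1(C)C>>C=[C:8]=[C:4](C)C.[O:5]=[CH2:6]`. The bonds that change in this step: a carbon-carbon bond breaks, a carbon-oxygen bond breaks, a carbon-carbon single bond becomes a double bond and a carbon-oxygen single bond becomes a double bond; the members of its class, steps that start from one molecule, drawn from two public data sets and recomputed here, share this pattern. For the class it counts which bonds change and which of them share an atom, nothing else in the molecule; no member has more than 9 non-hydrogen atoms.

The reactant `C=[C:8]1[O:5][CH2:6][C:4]1(C)C` is a cyclic ether with one oxygen in its ring and three carbons outside it. O5 is bonded to C8, and C8 carries a methylene end outside the ring through a carbon-carbon double bond, so the reactant is an enol ether. C6 is a methylene group standing between O5 and C4. C4 bears no hydrogen: it carries two methyl groups, and its other two bonds go to C6 and C8. One molecule gives two in this step. C4-C6 breaks and C8-O5 breaks, and these two bonds share no atom. C4-C8 rises to a double bond, and C6-O5 rises to a double bond. At the saddle point the reacting atoms form a ring of four atoms. One product is the dimethylallene `C=[C:8]=[C:4](C)C`, in which C8 is the central carbon with a double bond on each side and C4 bears the two methyl groups. The other is formaldehyde, `[CH2:6]=[O:5]`, in which C6 keeps two hydrogens and has its new double bond to O5.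

Measured from the minimum at the reactant end of the path, the two barriers share one level, B3LYP-D3(BJ)/def2-SVP, which also gave geometries and harmonic frequencies; the gas counts as ideal, 1 atm, 298.15 K; in this class one molecule passes through the saddle point. To the electronic barrier are added the changes in zero-point energy and thermal enthalpy and the entropy term, which is minus the temperature times the change in entropy. This step's barrier goes from 78.8 kcal/mol in electronic energy to 73.5 kcal/mol in free energy: by -5.3 kcal/mol. -1.6 kcal/mol is the entropy term by itself: translation and nearly all rotation of the single molecule carry through to the saddle point unchanged. The class is counted over 90 steps: their median correction is -3.5 kcal/mol, and four in five of them fall between -4.6 kcal/mol and -2.7 kcal/mol; the step told here lies under that range. Taking 3.5 kcal/mol off the electronic barrier of each of these steps gave the one in free energy to within 1.1 kcal/mol in at least four cases in five: the margin to keep. For this step the median correction gives 75.3 kcal/mol, the computed barrier 73.5 kcal/mol: a gap of 1.8 kcal/mol, outside the margin.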